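How high is the barrier in each of the molecules on our board? We turn to the drawing and start with `c1c([cH:5][c:6]([c:2](C)c1)-[n:8]1[c:4]2c(C(CC([CH2:7]2)(C)C)=O)c([n:3]1)C)C`, molecule A, where N8-C6 joins a five-membered ring with two adjacent nitrogens to a benzene ring carrying two methyl groups. The five-membered ring is fused to a six-membered cyclic ketone, and one carbon of that ketone ring carries two further methyl groups. Behind geometries and energies stands OrbMol v2 (a neural network potential). Of the four atoms beside the axis of molecule A, N3 is bare, C4 belongs to a fused ring, C5 bears a hydrogen and C2 bears a methyl group. Going through the plane brings C4 of molecule A past C5 and N3 past C2.

Next we draw `c12c([cH:11][c:16](-[n:12]3[n:13]nc4cc(C(=O)O)c[n:9][c:14]34)[c:10](c1)C)C(CCC2(C)C)(C)C`, molecule B, where N12-C16 links a five-membered ring of three nitrogens to a benzene ring. The five-membered ring is fused to a pyridine ring carrying a carboxylic acid, and the benzene ring is fused to a saturated six-membered ring with four methyl groups. Next to the axis of molecule B, C14 belongs to a fused ring, N13 is bare, C10 bears a methyl group and C11 bears a hydrogen. In the flat form of molecule B C14 lines up with C11, and N13 with C10.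

Last comes `c12[c:18]([c:17]([n:24]cc2)-[c:21]2[c:25](ccc[cH:22]2)[N+:23](=O)[O-])C(C(=C(C1=O)OC)N)=[O:19]`, molecule C, where C17-C21 links a pyridine ring to a substituted benzene ring. The pyridine ring is fused to a quinone ring carrying a methoxy group and an amino group. Around C17-C21 of molecule C, N24 is bare, C18 belongs to a fused ring, C22 bears a hydrogen and C25 bears a nitro group. In the flat form of molecule C C18 lines up with C22, and N24 with C25. Each shows the passage of two joined aromatic rings through a common plane. We keep these atom labels in view as we turn to the energies. The potential stands in for ωB97M-V with def2-TZVPD. How do the barriers rank? Gas-phase electronic energy is meant, measured from the starting form. We begin with the first drawing and read off a 9.3 kcal/mol barrier for molecule A. Each barrier comes from one starting conformer only. The angle between the two ring planes of molecule A is about 60° in the first minimum, 8° at the saddle point and about 65° in the second minimum. Where C4 of molecule A passes C5, H7···H5 closes to 1.81 Å at the saddle point. End minus start of molecule A is 0.4 kcal/mol, too little to call one the lower.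

Moving to the second drawing, we find a climb of 3.4 kcal/mol to the saddle point for molecule B. The twist about N12-C16 of molecule B is about 55° in the first minimum, 0° in the transition structure and about 55° in the second minimum. Where C14 of molecule B passes C11, the nearest approach is N9···H11 at 2.16 Å. The end minus the start of molecule B is 0.0 kcal/mol, too little to call one the lower.

The third drawing gives us a saddle point 15.0 kcal/mol above the start for molecule C. The twist of one ring against the other of molecule C is about 80° in the first minimum, 9° at the transition state and about 90° in the second minimum. The group joined through C25-N23 of molecule C turns as well. Where C18 of molecule C passes C22, O19···H22 closes to 1.99 Å at the saddle. The end minus the start of molecule C comes to 0.2 kcal/mol, and the two count as level. Each molecule has a single computed transition state here, and others may exist. We now set the drawings side by side on the board. These molecules differ in more than the groups next to the axis. We write the energies in a single line beneath them. The barriers rise in the order molecule B, molecule A, molecule C.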